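`CO[c:1]1o[cH:4][cH:7][cH:2]1.c1csc([CH:8]=[O:9])c1>>CO[C@@:1]12O[C@@H:4]([CH:7]=[CH:2]1)[C@@H:8](c1cccs1)[O:9]2`

`Cl[c:1]1o[cH:4][cH:7][cH:2]1.c1csc([CH:8]=[O:9])c1>>Cl[C@:1]12O[C@H:4]([CH:7]=[CH:2]1)[C@H:8](c1cccs1)[O:9]2`

The two reactions drawn here belong to one class: read from left to right, each is a hetero-Diels-Alder reaction of a diene with a heterodienophile.

The single change between the two structures is the group on C1: a methoxy group in the methoxy member, a chlorine atom in the chloro member. One molecule is a furan carrying that group. C1 and C4 are the two ring carbons joined to the ring oxygen; C2 is joined to C1, C7 is joined to C4, and C2 and C7 are joined to each other. The other molecule, the same in both members, is an aldehyde with a thiophene ring on its carbonyl carbon C8; O9 is the carbonyl oxygen.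

Two bonds form, C4-C8 and C1-O9, and no bond breaks. C7-C2 rises to a double bond. C4-C7 drops to a single bond, C2-C1 drops to a single bond, and C8-O9 drops to a single bond. The changed group sits on a reacting atom: C1 takes on the new bond to O9 and keeps the group.

Each product is a bridged bicycle with C1 and C4 as bridgeheads, linked by the old ring oxygen, by C2 and C7 with their double bond, and by O9 and C8. The new six-membered ring runs C1, C2, C7, C4, C8, O9. The thiophene ring stays on C8, and C1 ends up with four neighbours: the methoxy group or chlorine atom, the ring oxygen, O9 and C2.

The geometries come from the gas phase for both media; either member's barrier starts from the separated molecules; a gap is called only where it is larger than 1.0 kcal/mol; the numbers compared are electronic energies at B3LYP-D3(BJ)/def2-SVP.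

The methoxy member's barrier stands at 15.8 kcal/mol and the chloro member's at 25.4 kcal/mol in the gas phase, a gap of 9.6 kcal/mol with the methoxy member as the lower.

In a conductor-like polarizable continuum model of acetonitrile the barrier is 17.6 kcal/mol for the methoxy member and 26.3 kcal/mol for the chloro member: the methoxy member has the lower one, by 8.7 kcal/mol.

Between the gas phase and the conductor-like model of acetonitrile the two barriers move by +1.8 kcal/mol (the methoxy member) and +0.9 kcal/mol (the chloro member): the gap (the chloro member's barrier less the methoxy member's) goes from +9.6 kcal/mol to +8.7 kcal/mol and so moves by 0.9 kcal/mol.

For the 501 pairs counted in this class, which 513 reactions make up, 0.9 kcal/mol is the median size of a barrier's move and 0.6 kcal/mol that of a gap's; eight of ten gaps move by 1.3 kcal/mol or less; the order that is called in the gas phase, in 350 pairs, stands in the conductor-like model of acetonitrile in 322, is turned round in none and is too close to call in 28; this pair is among those counted.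

Where a further pair of the class comes in, the gap in the conductor-like model of acetonitrile is usually found within 1.3 kcal/mol of the gap in the gas phase; a single barrier moves further, though by less than twice as much: 0.9 kcal/mol in the median against 0.6 kcal/mol; none of these numbers says how accurate the continuum model is.

This pair's own move of the gap, 0.9 kcal/mol, lies within the 1.3 kcal/mol of eight in ten; and the order stands: the lower barrier is the methoxy member's in the gas phase and in the conductor-like model of acetonitrile.

How often such an estimate holds was counted on some computed cases of the class; for further cases it may hold less often.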